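In `CCOC(=O)C(C)(C)[CH:1]=[O+:5][BH3-:6]>>CCOC(=O)C(C)(C)[CH2:1][O:5][BH2:6]`, the bond H6-C1 has to form and the bond B6-H6 has to break. On the left side, C1 carries one hydrogen of its own, is double-bonded to O5, and is joined to a quaternary carbon that bears two methyl groups and an ethyl ester group. O5 links C1 to B6 and carries a formal positive charge; B6 carries a formal negative charge and holds three hydrogens, H6 among them. On the right side, the former H6 is bonded to C1, which now holds two hydrogens. C1-O5 drops to a single bond, O5 stays attached to B6, and both formal charges are gone. The ester group and the methyl groups are drawn alike on both sides. The step drawn here, read from left to right, is a hydride shift from boron to carbon in the Lewis adduct of a borane and a carbonyl compound.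

The saddle point between these two structures and the minima on both sides were optimised at B3LYP-D3(BJ)/def2-SVP, and every other level here is a single point on those structures. How high is the barrier at each level? How large is the reaction energy at each level? By how much does each other level differ from the level of the structures? Unless something else is named, barriers are counted from the reactant at its lowest located minimum and given in electronic energy, in the gas phase, at B3LYP-D3(BJ)/def2-SVP. The step has a barrier that comes to 15.7 kcal/mol above the reactant at its lowest located minimum, in electronic energy at B3LYP-D3(BJ)/def2-SVP in the gas phase. With a second functional on the same basis set, the step has a barrier that comes to 14.4 kcal/mol above the reactant at its lowest located minimum, in electronic energy at PBE0-D3(BJ)/def2-SVP//B3LYP-D3(BJ)/def2-SVP in the gas phase. The third level changes both functional and basis set, and there the step has a barrier that comes to 13.9 kcal/mol above the reactant at its lowest located minimum, in electronic energy at ωB97M-V/def2-TZVP//B3LYP-D3(BJ)/def2-SVP in the gas phase.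

Now the reaction energies, in the same order of levels. The passage from the left structure to the right one has a reaction energy that comes to -38.5 kcal/mol between the reactant and the product, each at its lowest located minimum, in electronic energy at B3LYP-D3(BJ)/def2-SVP in the gas phase. The second level gives a reaction energy that comes to -39.0 kcal/mol between the reactant and the product, each at its lowest located minimum, in electronic energy at PBE0-D3(BJ)/def2-SVP//B3LYP-D3(BJ)/def2-SVP in the gas phase. The third level gives a reaction energy that comes to -39.6 kcal/mol between the reactant and the product, each at its lowest located minimum, in electronic energy at ωB97M-V/def2-TZVP//B3LYP-D3(BJ)/def2-SVP in the gas phase.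

There remains the difference in the barrier between each single-point level and the level of the structures. Going from B3LYP-D3(BJ)/def2-SVP to PBE0-D3(BJ)/def2-SVP//B3LYP-D3(BJ)/def2-SVP, in electronic energy in the gas phase, lowers the barrier, counted from the reactant at its lowest located minimum, by 1.3 kcal/mol. For the third level, going from B3LYP-D3(BJ)/def2-SVP to ωB97M-V/def2-TZVP//B3LYP-D3(BJ)/def2-SVP, in electronic energy in the gas phase, lowers the barrier, counted from the reactant at its lowest located minimum, by 1.8 kcal/mol.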